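In `CC[CH:2]=[C:9]=O.CC(C)C=[C:4]=[O:5]>>CC[C@@H:2]1[C:9](=O)[O:5]/[C:4]1=C/C(C)C`, the bonds to be made are C2-C4 and C9-O5. Two further bonds change: C2-C9 drops to a single bond and C4-O5 drops to a single bond. C2 and C9 are the two ketene carbons of `CC[CH:2]=[C:9]=O`, and C2 carries the ethyl group. C4 and O5 are the central carbon and the oxygen of `CC(C)C=[C:4]=[O:5]`, whose remaining ketene carbon carries the isopropyl group. Each new bond therefore joins an atom of one molecule to an atom of the other. The product as drawn is a four-membered ring with one oxygen among its members. In that product, C9 still bears its own oxygen as a carbonyl group, C2 bears the ethyl group, and C4 stays doubly bonded to the carbon that carries the isopropyl group. The step drawn here, read from left to right, is a [2+2] cycloaddition of two ketenes to a 4-alkylidene beta-lactone (the diketene type).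

Two questions are open. How high is the barrier to this step, and what is its reaction energy? And how far do these two numbers differ from one level to another? The saddle point and the minima on both sides were optimised at B3LYP-D3(BJ)/def2-SVP in gas phase, and each other level named below is a single point on those geometries. Unless something else is named, an energy here is an electronic energy at B3LYP-D3(BJ)/def2-SVP in the gas phase, and a barrier is counted from the separated molecules. For the geometry's own level, the calculation finds a barrier in electronic energy above the separated molecules at B3LYP-D3(BJ)/def2-SVP in the gas phase that comes to 18.7 kcal/mol. Between the two sides of the step lies a reaction energy of -32.1 kcal/mol in electronic energy between the separate, relaxed molecules of the two sides at B3LYP-D3(BJ)/def2-SVP in the gas phase.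

The next level has a different functional and a different basis set. What does the barrier come to there? On those geometries, the calculation yields a barrier in electronic energy above the separated molecules at ωB97M-V/def2-TZVP//B3LYP-D3(BJ)/def2-SVP in the gas phase that comes to 21.0 kcal/mol. For the two sides of the step, the same single points give a reaction energy of -32.4 kcal/mol in electronic energy between the separate, relaxed molecules of the two sides at ωB97M-V/def2-TZVP//B3LYP-D3(BJ)/def2-SVP in the gas phase. Going from B3LYP-D3(BJ)/def2-SVP to ωB97M-V/def2-TZVP//B3LYP-D3(BJ)/def2-SVP, in electronic energy in the gas phase, raises the barrier, counted from the separated molecules, by 2.3 kcal/mol.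

The remaining level keeps that basis set and has a different functional. On the same geometries, the calculation brings a barrier in electronic energy above the separated molecules at ωB97X-D/def2-TZVP//B3LYP-D3(BJ)/def2-SVP in the gas phase that comes to 22.1 kcal/mol. The two sides of the step are separated by a reaction energy of -31.8 kcal/mol in electronic energy between the separate, relaxed molecules of the two sides at ωB97X-D/def2-TZVP//B3LYP-D3(BJ)/def2-SVP in the gas phase. Going from B3LYP-D3(BJ)/def2-SVP to ωB97X-D/def2-TZVP//B3LYP-D3(BJ)/def2-SVP, in electronic energy in the gas phase, raises the barrier, counted from the separated molecules, by 3.3 kcal/mol.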